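What changes, atom by atom, when this diazo ketone gives up its nitrogen?

Start with the groups drawn around the reacting atoms in `COC(=O)C[C@H:3](C)[C:2](=O)[CH:4]=[N+:9]=[N-:1]>>COC(=O)C[C@H:3](C)[CH:4]=[C:2]=O.[N:9]#[N:1]`. The step drawn here, read from left to right, is a Wolff rearrangement.

On the left stands one molecule, a chain with a methyl ester group at one end and a diazo group at the other. C2 is a ketone carbon: it bears the carbonyl oxygen, and its two carbon neighbours are C3 and C4. C3 is a stereocentre. It bears a hydrogen, a methyl group and a methylene group that leads on to the ester group, and its fourth bond goes to C2. C4 bears a hydrogen and stands between C2 and N9. The diazo group is drawn with a double bond from C4 to N9 and a double bond from N9 to N1, with the formal positive charge on N9 and the formal negative charge on N1.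

On the right stand two molecules, and dinitrogen is one of them. Its two atoms are N9 and N1, and it carries no formal charges. The ester group, the methyl group and the hydrogen on C3 are drawn unchanged on both sides.

Now the bonds. Two bonds break and one forms. C4-N9 breaks, which separates the two nitrogen atoms from the carbon chain. C3-C2 breaks as well, so C3 is parted from the ketone carbon. C3-C4 forms, and this new bond joins C3 to the carbon that carried the diazo group. Two further bonds change order in the same step. C2-C4 rises to a double bond. N9-N1, drawn double on the left, is a triple bond on the right.

The new unit on the right is a ketene: C2 now bears its oxygen and C4 alone, and C4 bears its hydrogen and C3.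

In this class one molecule passes through the saddle point; level, geometries and harmonic frequencies: B3LYP-D3(BJ)/def2-SVP; an ideal gas, 298.15 K, 1 atm; barriers count from the reactant at its lowest located minimum. A Gibbs free energy of activation adds to the electronic barrier the changes in zero-point energy, thermal enthalpy and, times minus the temperature, entropy. The barrier goes from 44.5 kcal/mol in electronic energy to 41.1 kcal/mol in free energy: by -3.4 kcal/mol. One molecule keeps its translation and nearly all its rotation: the entropy term alone comes to -0.7 kcal/mol. 104 reactions counted for the class: a median correction of -4.9 kcal/mol, four in five between -5.6 kcal/mol and -3.6 kcal/mol; here it lies over that range. For a further reaction of the class: its electronic barrier less 4.9 kcal/mol, margin 1.3 kcal/mol: enough in at least four of five counted reactions. For this reaction the median correction gives 39.6 kcal/mol, the computed barrier 41.1 kcal/mol: a gap of 1.5 kcal/mol, outside the margin. With the geometries unchanged, a better level, ωB97M-V/def2-TZVP, gives this step an electronic barrier of 36.3 kcal/mol.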